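`CS[C:8](=[S:7])[O:3][c:9]1cccc(-c2ccc(C#N)cc2)c1`

The bond to be made is C9-S7 and the bond to be broken is C9-O3, as `CS[C:8](=[S:7])[O:3][c:9]1cccc(-c2ccc(C#N)cc2)c1>>CS[C:8]([S:7][c:9]1cccc(-c2ccc(C#N)cc2)c1)=[O:3]` draws them. As drawn, from left to right, this step is a 1,3 shift of an aryl group from oxygen to sulfur in O-aryl thiono compounds. What else does the drawing demand? C8 stands between O3 and S7 on both sides and keeps its methylthio group. O3-C8 rises to a double bond and C8-S7 drops to a single bond. The ring at C9 and its neighbour ring with the cyano group stay as drawn.

Before any number is believed, a sceptic asks where the structures came from. The saddle point and the minima on both sides were optimised at B3LYP-D3(BJ)/def2-SVP, and every other level here is a single point on those geometries. Two questions stay open. How high is the barrier at each level, and how far does it differ from the barrier at the level of the geometries? Does the reaction energy differ as well?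

The setting, unless another is named: electronic energy, B3LYP-D3(BJ)/def2-SVP, the gas phase, with a barrier measured from the reactant at its lowest located minimum. At the level of the geometries, the calculation finds a barrier of 40.4 kcal/mol above the reactant at its lowest located minimum, in electronic energy at B3LYP-D3(BJ)/def2-SVP in the gas phase. The whole step carries a reaction energy of -13.6 kcal/mol between the reactant and the product, each at its lowest located minimum, in electronic energy at B3LYP-D3(BJ)/def2-SVP in the gas phase.

Does a change of basis set alone alter these numbers? The level to ask is B3LYP-D3(BJ)/6-31G(d). The saddle point now stands at a barrier of 39.3 kcal/mol above the reactant at its lowest located minimum, in electronic energy at B3LYP-D3(BJ)/6-31G(d)//B3LYP-D3(BJ)/def2-SVP in the gas phase. The two ends of the step show a reaction energy of -13.5 kcal/mol between the reactant and the product, each at its lowest located minimum, in electronic energy at B3LYP-D3(BJ)/6-31G(d)//B3LYP-D3(BJ)/def2-SVP in the gas phase.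

Next comes another functional with another basis set, PBE0-D3(BJ)/def2-TZVP. What does the saddle point cost there? The computed step has a barrier of 38.7 kcal/mol above the reactant at its lowest located minimum, in electronic energy at PBE0-D3(BJ)/def2-TZVP//B3LYP-D3(BJ)/def2-SVP in the gas phase. Set against B3LYP-D3(BJ)/def2-SVP, PBE0-D3(BJ)/def2-TZVP//B3LYP-D3(BJ)/def2-SVP lowers the barrier, counted from the reactant at its lowest located minimum, by 1.7 kcal/mol; both barriers are in electronic energy in the gas phase. Its two ends show a reaction energy of -16.0 kcal/mol between the reactant and the product, each at its lowest located minimum, in electronic energy at PBE0-D3(BJ)/def2-TZVP//B3LYP-D3(BJ)/def2-SVP in the gas phase.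

Two levels remain, ωB97X-D/def2-SVP and ωB97X-D/def2-TZVP, one functional with two basis sets. For each, the same three things have to be known: the barrier, its shift and the reaction energy. The first of them gives a barrier of 44.2 kcal/mol above the reactant at its lowest located minimum, in electronic energy at ωB97X-D/def2-SVP//B3LYP-D3(BJ)/def2-SVP in the gas phase. Set against B3LYP-D3(BJ)/def2-SVP, ωB97X-D/def2-SVP//B3LYP-D3(BJ)/def2-SVP raises the barrier, counted from the reactant at its lowest located minimum, by 3.8 kcal/mol; both barriers are in electronic energy in the gas phase. The ends of the step show a reaction energy of -13.6 kcal/mol between the reactant and the product, each at its lowest located minimum, in electronic energy at ωB97X-D/def2-SVP//B3LYP-D3(BJ)/def2-SVP in the gas phase.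

What of the second basis set? The saddle point stands at a barrier of 41.7 kcal/mol above the reactant at its lowest located minimum, in electronic energy at ωB97X-D/def2-TZVP//B3LYP-D3(BJ)/def2-SVP in the gas phase. The ends of the step show a reaction energy of -15.9 kcal/mol between the reactant and the product, each at its lowest located minimum, in electronic energy at ωB97X-D/def2-TZVP//B3LYP-D3(BJ)/def2-SVP in the gas phase. Set against B3LYP-D3(BJ)/def2-SVP, ωB97X-D/def2-TZVP//B3LYP-D3(BJ)/def2-SVP raises the barrier, counted from the reactant at its lowest located minimum, by 1.3 kcal/mol; both barriers are in electronic energy in the gas phase.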